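The question: for the step `CO[c:2]1[cH:8][cH:6]o[cH:5]1.CCOC(=O)C[CH:4]=[O:3]>>CCOC(=O)C[C@@H:4]1[C@@H:5]2O[C@@H:6]([CH:8]=[C:2]2OC)[O:3]1`, how far does the barrier differ from level to level on the structures of a single optimisation?

The answer starts from the structures as drawn. In the five-membered ring, C5 and C6 are the two carbons bonded to the ring oxygen. C5 stands next to C2, which carries the methoxy group, and C6 stands next to C8, which carries a hydrogen. The second molecule reacts at its aldehyde group, C4 and O3, and C4 also bears a methylene group with the ethyl ester group on it.

As drawn, from left to right, this step is a hetero-Diels-Alder reaction of a diene with a heterodienophile.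

Two bonds must form: C5-C4 closes between a ring carbon and the aldehyde carbon, and C6-O3 closes between the other ring carbon and the aldehyde oxygen. In the product as drawn, C2-C8 rises to a double bond. C5-C2 drops to a single bond, C8-C6 drops to a single bond, and C4-O3 drops to a single bond. At the saddle point the reacting atoms form a ring of six atoms, and the transition state is exo.

The saddle point and the minima on both sides were optimised at B3LYP-D3(BJ)/def2-SVP, and every other level is a single point on those structures. Which way does each of these levels shift the barrier, and by how much? What does each barrier then read?

For the energies that answer this, unless something else is named, an energy here is an electronic energy at B3LYP-D3(BJ)/def2-SVP in the gas phase and a barrier is counted from the separated molecules.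

Taking the levels in turn, set against B3LYP-D3(BJ)/def2-SVP, B3LYP/6-31G(d)//B3LYP-D3(BJ)/def2-SVP raises the barrier, counted from the separated molecules, by 6.4 kcal/mol; both barriers are in electronic energy in the gas phase. Next, on the basis set of the optimisation and with another functional, set against B3LYP-D3(BJ)/def2-SVP, ωB97X-D/def2-SVP//B3LYP-D3(BJ)/def2-SVP raises the barrier, counted from the separated molecules, by 1.2 kcal/mol; both barriers are in electronic energy in the gas phase. Finally, with a third functional and another basis set, set against B3LYP-D3(BJ)/def2-SVP, ωB97M-V/def2-TZVP//B3LYP-D3(BJ)/def2-SVP raises the barrier, counted from the separated molecules, by 2.2 kcal/mol; both barriers are in electronic energy in the gas phase.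

The barriers themselves begin with the optimised saddle point, which carries a 14.1 kcal/mol barrier in electronic energy above the separated molecules at B3LYP-D3(BJ)/def2-SVP in the gas phase. In the same order, the calculation then has a 20.5 kcal/mol barrier in electronic energy above the separated molecules at B3LYP/6-31G(d)//B3LYP-D3(BJ)/def2-SVP in the gas phase. The next entry is a 15.3 kcal/mol barrier in electronic energy above the separated molecules at ωB97X-D/def2-SVP//B3LYP-D3(BJ)/def2-SVP in the gas phase. The series closes with a 16.3 kcal/mol barrier in electronic energy above the separated molecules at ωB97M-V/def2-TZVP//B3LYP-D3(BJ)/def2-SVP in the gas phase.

What separates the two sides of the step, level by level? The optimised minima have a reaction energy of -2.8 kcal/mol in electronic energy between the separate, relaxed molecules of the two sides at B3LYP-D3(BJ)/def2-SVP in the gas phase. Single points on them come to a reaction energy of 1.4 kcal/mol in electronic energy between the separate, relaxed molecules of the two sides at B3LYP/6-31G(d)//B3LYP-D3(BJ)/def2-SVP in the gas phase. The next entry is a reaction energy of -7.2 kcal/mol in electronic energy between the separate, relaxed molecules of the two sides at ωB97X-D/def2-SVP//B3LYP-D3(BJ)/def2-SVP in the gas phase. The series closes with a reaction energy of -7.1 kcal/mol in electronic energy between the separate, relaxed molecules of the two sides at ωB97M-V/def2-TZVP//B3LYP-D3(BJ)/def2-SVP in the gas phase.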